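Start where nothing has changed yet, and ask only what the drawn structures allow. One molecule is `CC/[CH:9]=[N+:2](/C)[O-:4]`. Its carbon C9 carries an ethyl group and is drawn with a double bond to N2; N2 bears a methyl group and a formal positive charge, and O4 on N2 bears the formal negative charge. The other molecule is `FC(F)(F)[C:5]#[CH:8]`, an alkyne in which C5 holds the trifluoromethyl group and C8 holds a hydrogen atom. The product is `CC[C@@H:9]1[N:2](C)[O:4][C:5](C(F)(F)F)=[CH:8]1`, a ring of five atoms as drawn.

What has to happen to get from one end to the other? C9-C8 forms and O4-C5 forms. C9-N2 drops to a single bond, and the triple bond C8-C5 is drawn as a double bond in the product. The whole change is `CC/[CH:9]=[N+:2](/C)[O-:4].FC(F)(F)[C:5]#[CH:8]>>CC[C@@H:9]1[N:2](C)[O:4][C:5](C(F)(F)F)=[CH:8]1`. At the transition state the reacting atoms form a ring of five.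

A sceptic now has three things to ask. Does the path hold an intermediate stop? Where on it does the transition state lie? How high is the climb? None of these can be read from a drawing, so each needs a number or a computed fact.

On the first question, the path runs in one stage.

Before any number is quoted, the conventions have to be fixed. Throughout, by bond order is meant the Wiberg bond order in the IAO basis, by charge the IAO charge. Likewise, energies are given in electronic energy at B3LYP-D3(BJ)/def2-SVP in the gas phase, unless something else is named, and a barrier is counted from the complex of the two partners.

Now the place of the top. What has to be known there is how long the two new contacts are and what bond order each carries. In the calculation, 41% into the stretch of the path in which the bonds change, the electronic energy at B3LYP-D3(BJ)/def2-SVP in the gas phase stands at 11.2 kcal/mol above the complex of the two partners; C9-C8 is 2.23 Å long (bond order 0.32), O4-C5 is 2.11 Å long (0.29). That point is the top itself: the transition state comes at 41% of the stretch of the path in which the bonds change. As a verdict on its position, judged by how far the bond changes have come, the transition state is early.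

How high is the climb, then? The optimised path has a barrier in electronic energy above the complex of the two partners at B3LYP-D3(BJ)/def2-SVP in the gas phase that comes to 11.2 kcal/mol. A single method is thin ground for a sceptic, and a second one on the same geometry yields a barrier in electronic energy above the complex of the two partners at ωB97M-V/def2-TZVP//B3LYP-D3(BJ)/def2-SVP in the gas phase that comes to 13.3 kcal/mol.

How does each new bond stand in its own progress? For the carbon-carbon contact, C9-C8 is half changed at 53% of the stretch of the path in which the bonds change. For the oxygen-carbon contact, O4-C5 is half changed at 60% of that stretch.

What remains to be asked is how the ring looks near the product end: are the two contacts at the lengths of ordinary bonds there, and where does the energy stand? Close to the end of the path, 97% into the stretch of the path in which the bonds change, the electronic energy at B3LYP-D3(BJ)/def2-SVP in the gas phase stands at 32.1 kcal/mol below the complex of the two partners; C9-C8 is 1.59 Å long (bond order 0.95), O4-C5 is 1.46 Å long (0.97).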